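`O=C1CC[N+:4](=[CH2:8])[N-:3]1.CN(C)[CH:7]=[CH2:2]`

Notes to self on this step. C8 is a methylene end, double-bonded to the positively charged ring nitrogen N4. N3 carries the negative charge and sits between N4 and the ring carbonyl carbon. That ring holds five atoms. On the other molecule, C7 bears the dimethylamino group and C2 is the methylene end of the double bond. As drawn: `O=C1CC[N+:4](=[CH2:8])[N-:3]1.CN(C)[CH:7]=[CH2:2]>>CN(C)[C@@H:7]1[CH2:8][N:4]2CCC(=O)[N:3]2[CH2:2]1`.

As drawn, from left to right, this step is a 1,3-dipolar cycloaddition of an azomethine imine to an alkene.

Two bonds form, C8-C7 and N3-C2. C8-N4 drops to a single bond, and so does C7-C2.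

The forecaster pictured C8 as the electrophilic end of the dipole and N3 as its nucleophilic end. The forecaster reasoned that the dimethylamino group pushed electron density onto C2. It expected a small frontier-orbital gap between the two partners, and that gap should have kept the intrinsic barrier down. The forecaster judged the joining of C2 to N3 a polarity mismatch, and that mismatch should have added to the barrier. For the overall energy, two sigma bonds replacing two pi bonds should pay heavily, and the loss of the formal charges should help. The forecaster reasoned that lost lone-pair conjugation and lost delocalisation with the carbonyl would count against this. The fused bicyclic product with its eclipsed ring fusion should also have cost something.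

Now the energies. Here the level is ωB97M-V/def2-TZVP//B3LYP-D3(BJ)/def2-SVP in the gas phase, energies are told in electronic energy and a barrier is measured from the separated molecules, save where something else is named.

The calculation finds a barrier of 17.1 kcal/mol at ωB97M-V/def2-TZVP//B3LYP-D3(BJ)/def2-SVP in the gas phase, in electronic energy, above the separated molecules. Concerning that height, the blind forecast of 17.0 kcal/mol for the barrier in electronic energy above the separated molecules at ωB97M-V/def2-TZVP//B3LYP-D3(BJ)/def2-SVP in the gas phase turned out 0.1 kcal/mol too low, which counts as a hit.

Zero-point energy is the vibrational energy that a molecule keeps even at absolute zero. With this term included, the step has a barrier of 18.5 kcal/mol at ωB97M-V/def2-TZVP//B3LYP-D3(BJ)/def2-SVP in the gas phase, in electronic energy with zero-point energy, above the separated molecules. Going from electronic energy to electronic energy with zero-point energy at B3LYP-D3(BJ)/def2-SVP in the gas phase raises the barrier, counted from the separated molecules, by 1.4 kcal/mol.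

Enthalpy comes next, with a barrier of 17.7 kcal/mol at ωB97M-V/def2-TZVP//B3LYP-D3(BJ)/def2-SVP in the gas phase, in enthalpy, above the separated molecules. Going from electronic energy to enthalpy at B3LYP-D3(BJ)/def2-SVP in the gas phase moves the barrier, counted from the separated molecules, by 0.6 kcal/mol: the two values count as about the same.

Free energy brings a barrier of 31.6 kcal/mol at ωB97M-V/def2-TZVP//B3LYP-D3(BJ)/def2-SVP in the gas phase, in free energy (harmonic, 1 atm), above the separated molecules. Going from electronic energy to free energy (harmonic, 1 atm) at B3LYP-D3(BJ)/def2-SVP in the gas phase raises the barrier, counted from the separated molecules, by 14.5 kcal/mol.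

Treating the low modes differently gives a barrier of 32.1 kcal/mol at ωB97M-V/def2-TZVP//B3LYP-D3(BJ)/def2-SVP in the gas phase, in free energy (low modes after Grimme, 1 atm), above the separated molecules. Changing the standard state instead gives a barrier of 29.7 kcal/mol at ωB97M-V/def2-TZVP//B3LYP-D3(BJ)/def2-SVP in the gas phase, in free energy (harmonic, 1 M), above the separated molecules. With both choices applied, the step has a barrier of 30.2 kcal/mol at ωB97M-V/def2-TZVP//B3LYP-D3(BJ)/def2-SVP in the gas phase, in free energy (low modes after Grimme, 1 M), above the separated molecules.

Now where the step leads. The path ends with a -29.2 kcal/mol reaction energy at ωB97M-V/def2-TZVP//B3LYP-D3(BJ)/def2-SVP in the gas phase, in electronic energy, between the minima at the two ends of the path. The calculation also gives a -23.2 kcal/mol reaction energy at B3LYP-D3(BJ)/def2-SVP in the gas phase, in electronic energy, between the minima at the two ends of the path. The separate molecules show a -38.7 kcal/mol reaction energy at ωB97M-V/def2-TZVP//B3LYP-D3(BJ)/def2-SVP in the gas phase, in electronic energy, between the separate, relaxed molecules of the two sides. The blind forecast of -36.0 kcal/mol for the reaction energy in electronic energy between the separate, relaxed molecules of the two sides at ωB97M-V/def2-TZVP//B3LYP-D3(BJ)/def2-SVP in the gas phase turned out 2.7 kcal/mol too high.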